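Two bonds have to break in `C[C:4]1(C)[C:8](=O)[O:5][C@H:9]1c1ccc([N+](=O)[O-])cc1>>C[C:4](C)=[CH:9]c1ccc([N+](=O)[O-])cc1.O=[C:8]=[O:5]`, C4-C8 and C9-O5, and two others, C4-C9 and O5-C8, rise to double bonds. As drawn, from left to right, this step is a loss of carbon dioxide from a beta-lactone ([2+2] cycloreversion to an alkene). The reactant `C[C:4]1(C)[C:8](=O)[O:5][C@H:9]1c1ccc([N+](=O)[O-])cc1` contains a four-membered ring made of the atoms C4, C8, O5 and C9, joined in that order, with C9 bonded back to C4. Each of the four ring bonds is one of the bonds named above. C4 is a quaternary carbon: besides its two ring bonds it carries two methyl groups and no hydrogen. C8 is the carbonyl carbon of the ester group, bonded to C4 and O5 and double-bonded to an oxygen outside the ring. O5 is the ring oxygen of that ester group, with C8 and C9 as its two neighbours. C9 carries one hydrogen and a benzene ring, and it is the one stereocentre of the molecule as drawn. That benzene ring bears a nitro group para to C9. The step yields two molecules. In the alkene `C[C:4](C)=[CH:9]c1ccc([N+](=O)[O-])cc1`, the new double bond C4-C9 joins a carbon bearing the two methyl groups to a carbon bearing the hydrogen and the nitrophenyl group, and C9 is no longer a stereocentre. In `O=[C:8]=[O:5]`, C8 bears O5 and the former carbonyl oxygen, each by a double bond. On geometries from B3LYP-D3(BJ)/def2-SVP throughout: electronic energies in the gas phase, with barriers from the reactant at its lowest located minimum. -3.0 kcal/mol: by so much this step's barrier moves from B3LYP-D3(BJ)/def2-SVP, 39.2 kcal/mol, to B3LYP-D3(BJ)/def2-TZVP, 36.2 kcal/mol. The 166 steps of its class computed alike show -3.1 kcal/mol in the median for that change, eight of ten between -3.9 kcal/mol and -2.3 kcal/mol: this step lies inside that span. For a next step of this class computed alike: add the class's median to the barrier at B3LYP-D3(BJ)/def2-SVP and allow for 0.8 kcal/mol: so near the sum came to the barrier at B3LYP-D3(BJ)/def2-TZVP in eight of ten or more of these steps. Tried on this step: 36.1 kcal/mol expected, 36.2 kcal/mol found at B3LYP-D3(BJ)/def2-TZVP: off by 0.1 kcal/mol, inside the allowance. On the same geometries the more reliable ωB97M-V/def2-TZVP gives this step a barrier of 45.7 kcal/mol.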